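In `C=C[C:8]#[N+:2][O-:3]`, C8 carries a vinyl group and is joined by a triple bond to N2. N2 bears the positive formal charge, and O3, bonded to N2, bears the negative one. In `FC(F)[C:1](C1CC1)=[O:4]`, C1 is a carbonyl carbon with O4 double-bonded to it, and its other two neighbours are a difluoromethyl group and a cyclopropyl ring.

The drawing ends at `C=C[C:8]1=[N:2][O:3][C@@:1](C(F)F)(C2CC2)[O:4]1`. Two bonds form: C8-O4 joins the nitrile oxide carbon to the carbonyl oxygen, and O3-C1 joins the nitrile oxide oxygen to the carbonyl carbon. C8-N2 is triple on the left and double on the right, O4-C1 drops to a single bond, and the formal charges are gone from the drawing. The new ring of `C=C[C:8]1=[N:2][O:3][C@@:1](C(F)F)(C2CC2)[O:4]1` has five members. In it O3 and O4 both sit on C1, O4 also sits on C8, and N2 links C8 to O3. The vinyl group stays on C8, and the difluoromethyl group and the cyclopropyl ring stay on C1, which is drawn as a stereocentre.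

As drawn, from left to right, this step is a 1,3-dipolar cycloaddition of a nitrile oxide to a carbonyl group.

Two things stand open: the height of the climb, and the place of the transition state on the way. The energies need their convention. What follows is electronic energy at B3LYP-D3(BJ)/def2-SVP in the gas phase, with each barrier counted from the complex of the two partners, wherever nothing else is named. How high is the barrier on the way to `C=CC1=NO[C@@](C(F)F)(C2CC2)O1`? The calculation arrives at a barrier of 16.0 kcal/mol at B3LYP-D3(BJ)/def2-SVP in the gas phase, in electronic energy, above the complex of the two partners. Beside it stands a barrier of 16.4 kcal/mol at ωB97M-V/def2-TZVP//B3LYP-D3(BJ)/def2-SVP in the gas phase, in electronic energy, above the complex of the two partners.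

Along the path the bonds change in one stage. Where on the path does the transition state lie? 42% of the stretch of the path in which the bonds change lies before the transition state.

The bonds C8-O4 and O3-C1 can be read by their orders as well. The bond orders are of Wiberg's kind, in the IAO basis and the charges are IAO charges. How far have these two forming bonds got at the transition state? At the transition state the two forming bonds stand, on average, at 31% of their change in bond order; under 40% counts as early and over 60% as late, so it is early; the per cent of the stretch measures something else, the place on the way.

Which lengths and orders do C8-O4 and O3-C1 reach beyond the transition state? Once 52% of the stretch of the path in which the bonds change lies behind, the electronic energy at B3LYP-D3(BJ)/def2-SVP in the gas phase has come to 14.7 kcal/mol above the complex of the two partners; C8-O4 measures 1.85 Å (bond order 0.46), O3-C1 measures 2.02 Å (0.39).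

Which values do C8-O4 and O3-C1 reach toward the close of the stretch? Once 97% of that stretch lies behind, the energy has come to -17.5 kcal/mol; C8-O4 measures 1.40 Å (bond order 0.98), O3-C1 measures 1.56 Å (0.83).

At 97% of that stretch the path is not yet at its end: the energy there lies 6.4 kcal/mol above the minimum at the product end of the path. The step as a whole has a -23.9 kcal/mol reaction energy at B3LYP-D3(BJ)/def2-SVP in the gas phase, in electronic energy, between the minima at the two ends of the path. On the same geometries the more reliable ωB97M-V/def2-TZVP gives this step a reaction energy of -33.0 kcal/mol.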